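Look at the ring of atoms in which everything happens. Take the allyl boronate `C1CO[B:3]([CH2:2][CH:6]=[CH2:5])O1` and the aldehyde `C1CC1[CH:4]=[O:7]`, and trace the loop with your finger: B3, C2, C6, C5, C4, O7, and back to B3. In the calculation the reacting atoms form a ring of six at the transition state, and its shape is a boat.

What must change around that loop to reach `C1CO[B:3]([O:7][C@@H:4](C2CC2)[CH2:5][CH:6]=[CH2:2])O1`? Read it off the drawings. C5-C4 forms, and it joins the free end of the allyl group to the aldehyde carbon that bears the cyclopropyl ring. B3-O7 forms, and it ties the aldehyde oxygen to boron. C2-B3 breaks. Between these three, C6-C2 rises to a double bond, C5-C6 drops to a single bond, and O7-C4 drops to a single bond. The dioxaborolane ring on boron and the cyclopropyl ring on C4 are drawn the same on both sides of the arrow.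

That leaves you with questions the drawings cannot settle. Where on the path does the transition state lie? Do the three bonds change in one sweep or one after the other? How high is the barrier?

Two conventions, and then we walk. For the energies, unless something else is named, an energy here is an electronic energy at B3LYP-D3(BJ)/def2-SVP in the gas phase, and a barrier is counted from the complex of the two partners. For the electronic bookkeeping, the bond orders are of Wiberg's kind, in the IAO basis and the charges are IAO charges.

Start at the reactant end, and keep your eye on the distance between boron and the aldehyde oxygen, and on the gap between the two carbons that are to be joined: at 1% of the stretch of the path in which the bonds change the electronic energy at B3LYP-D3(BJ)/def2-SVP in the gas phase is 6.9 kcal/mol above the complex of the two partners, with C5-C4 at 3.22 Å (bond order 0.01), B3-O7 at 2.21 Å (0.17), C2-B3 at 1.60 Å (0.93).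

Now, how many stages lie ahead of you? The computed profile tells you that the path has a single stage. And where is its top? Here the transition state lies at 64% of the stretch of the path in which the bonds change, and judged by how far the bond changes have come, the transition state is central.

Stand at that top and ask which of the bonds to boron has come further. The bond orders say that at the transition state, B3-O7 is further along than C2-B3. What about the sequence over the whole walk? For the two bonds to boron, along the path C2-B3 lags behind B3-O7. For the new carbon-carbon bond and the old bond from carbon to boron, along the path C5-C4 and C2-B3 change together.

How high is the top? The path's own level yields an 18.7 kcal/mol barrier in electronic energy above the complex of the two partners at B3LYP-D3(BJ)/def2-SVP in the gas phase. On the same geometries the second method returns a 22.3 kcal/mol barrier in electronic energy above the complex of the two partners at ωB97M-V/def2-TZVP//B3LYP-D3(BJ)/def2-SVP in the gas phase.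

Finally, go to the product end and look at the same three distances once again, this time asking what remains between C2 and boron: at 99% of the stretch of the path in which the bonds change the electronic energy at B3LYP-D3(BJ)/def2-SVP in the gas phase is 11.1 kcal/mol below the complex of the two partners, with C5-C4 at 1.58 Å (bond order 0.93), B3-O7 at 1.36 Å (1.12), C2-B3 at 2.42 Å (0.09).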